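What does this step do to its atoms, and how much room should I leave around its barrier?

Let us begin with the drawing, `N[C:6](=[O:4])/[C:1](O)=[CH:2]/N>>N[C:6]1=[C:1](O)[CH:2](N)[O:4]1`, and with what sits on the reacting atoms: C2 carries an amino group and a hydrogen, C1 a hydroxyl group, and C6 a second amino group.

A carbon-oxygen bond forms, a carbon-carbon single bond becomes a double bond, a carbon-carbon double bond becomes a single bond and a carbon-oxygen double bond becomes a single bond: this step and the other members of its class, steps that start from one molecule, taken from a public data set and computed anew, share this pattern of bonds.

Membership goes by the changing bonds and by which of them share an atom, not by what else the molecule bears; the largest member has 9 non-hydrogen atoms.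

Now take the reactant, `N/[CH:2]=[C:1](\O)[C:6](N)=[O:4]`, as an open chain. C6 is the carbonyl carbon of an amide group, doubly bonded to O4 and singly bonded to C1. C1 and C2 share the carbon-carbon double bond. Read in a line, O4, C6, C1 and C2 make a stretch with a double bond at each end and a single bond in the middle. The step joins the two ends of that stretch: C2-O4 forms. C1-C2 drops to a single bond, C6-O4 drops to a single bond, and C6-C1 rises to a double bond. What is new in the product, `N[C:6]1=[C:1](O)[CH:2](N)[O:4]1`, is a ring of four atoms with O4 between C2 and C6. C2 now bears O4 beside its amino group and its hydrogen, and the new double bond joins C6, with its amino group, to C1, with its hydroxyl group.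

The geometries come from B3LYP-D3(BJ)/def2-SVP; the barriers, electronic energies in the gas phase, count from the minimum at the reactant end of the path.

Between B3LYP-D3(BJ)/def2-SVP and ωB97M-V/def2-TZVP this step's barrier moves by -2.0 kcal/mol: from 51.3 kcal/mol to 49.3 kcal/mol.

Among the 123 steps of its class computed alike the median move is -2.1 kcal/mol; between -4.3 kcal/mol and -0.6 kcal/mol lie eight of ten: this step lies inside that span.

The class's median move, -2.1 kcal/mol, is smaller than the allowance, so it is the allowance that counts; for a next step of this class computed alike, add the class's median to its barrier at B3LYP-D3(BJ)/def2-SVP and allow 2.2 kcal/mol either way for the barrier at ωB97M-V/def2-TZVP: in the class itself that held for eight of ten or more of the steps.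

Left as it stands, this step's 51.3 kcal/mol at B3LYP-D3(BJ)/def2-SVP lies 2.0 kcal/mol from its barrier at ωB97M-V/def2-TZVP; adding the median gives 49.2 kcal/mol and leaves 0.1 kcal/mol: within the allowance.

This step belongs to the 123 steps counted.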